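Which bonds have to be made and broken, named by their atom labels, in `FC(F)(F)[C:5]([O:1][C@H:9](C1OCCO1)[CH:3]=[CH2:8])=[NH:6]>>FC(F)(F)[C:5](=[O:1])[NH:6][CH2:8]/[CH:3]=[CH:9]/C1OCCO1`?

As drawn, from left to right, this step is a [3,3]-sigmatropic rearrangement of an allylic imidate to an amide (the Overman type).

N6-C8 is the bond that forms, and O1-C9 is the bond that breaks. N6 and C8 are the two ends of a chain that runs from N6 through C5, O1, C9 and C3 to C8.

What carries these atoms in the reactant? The reactant is an imidate. C5 bears a trifluoromethyl group, a double bond to N6 and a single bond to O1, and N6 bears one hydrogen. O1 is joined to C9, a stereocentre as drawn, whose other partners are one hydrogen, C3 and the carbon between the two oxygens of a dioxolane ring of five atoms. C3 bears one hydrogen and a double bond to C8, a methylene end.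

What happens to the bonds between the two ends? C5-O1 rises to a double bond and N6-C5 drops to a single bond. C9-C3 rises to a double bond and C3-C8 drops to a single bond.

What does the product look like at these atoms? It is an amide, with N6 between C5 and C8, and C8 is a methylene group joined to C3. C9 bears one hydrogen and the dioxolane carbon, and the double bond C9-C3 is drawn trans.

Nothing was optimised in a solvent model: the gas-phase geometries are kept, and the energy in such a model is computed on them as they are; one level serves throughout, B3LYP-D3(BJ)/def2-SVP, and the energies are electronic; every barrier is taken from the reactant at its lowest located minimum. This step's barrier is 29.1 kcal/mol in the gas phase and 27.7 kcal/mol in a conductor-like polarizable continuum model of acetonitrile; that makes a shift of -1.4 kcal/mol. With 395 steps of this class counted, the same change of medium shifts the barrier by -1.9 kcal/mol in the median, and by -3.3 kcal/mol to -0.4 kcal/mol in eight of ten; this step belongs to those counted and lies within that span. With a further step of the class in view, take 1.9 kcal/mol off the value in the gas phase, and the result estimates that step's barrier in the conductor-like model of acetonitrile; that estimate has a margin of 1.5 kcal/mol, the span's greatest distance from the median; the margin is on the shift alone, not on how true the continuum model is; more than half of the median shift is margin here (1.5 kcal/mol of 1.9 kcal/mol): the direction carries to a further step, the size much less so. Taking this step as the case, 29.1 kcal/mol less 1.9 kcal/mol is 27.2 kcal/mol, while the conductor-like model of acetonitrile gives 27.7 kcal/mol, so that 0.5 kcal/mol lies between the two, inside the margin; without the 1.9 kcal/mol of the rule the gap is 1.4 kcal/mol.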